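`CC(=O)[C:10]1=[CH:2]CCCC1.FC(F)(F)[C:5](=[O:8])[O:6][OH:4]`

On the alkene, C10 carries the acetyl group and is doubly bonded to C2, which carries one hydrogen. The alkene sits in a six-membered ring. On the peracid, C5 carries the trifluoromethyl group and a double bond to O8. Its other oxygen, O6, is joined to O4, and O4 bears H4. The whole step, as drawn, is `CC(=O)[C:10]1=[CH:2]CCCC1.FC(F)(F)[C:5](=[O:8])[O:6][OH:4]>>CC(=O)[C@:10]12CCCC[C@H:2]1[O:4]2.FC(F)(F)[C:5]([OH:8])=[O:6]`. The step drawn here, read from left to right, is an epoxidation of an alkene by a peracid (the Prilezhaev reaction). C10-O4 and C2-O4 form, O4-O6 and O4-H4 break, and H4-O8 forms. C10-C2 and C5-O8 drop to single bonds, and C5-O6 rises to a double bond.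

The forecaster pictured O4 passing to C2 and C10 in one motion, with O4-O6 breaking and H4 shifting to O8. The forecaster reasoned that the acetyl group would make the double bond electron-poor and raise the barrier, and it thought that the trifluoromethyl group would lower the barrier again. The forecaster reasoned that carbon-oxygen bond formation would begin first and that peroxide rupture would follow. It expected C2-O4 to be the earlier of those two changes. The transition state should sit near the middle of the path. The hydrogen shift should finish late, with no second stage.

Now to the calculation. The setting, unless another is named: electronic energy, B3LYP-D3(BJ)/def2-SVP, the gas phase, with a barrier measured from the complex of the two partners. Bond orders are Wiberg bond orders in the IAO basis.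

The atom to watch on the climb is O4, with its bonds to C10, C2, H4 and O6. 24% into the stretch of the path in which the bonds change, the electronic energy at B3LYP-D3(BJ)/def2-SVP in the gas phase stands at 11.9 kcal/mol above the complex of the two partners; C10-O4 is 2.29 Å long (bond order 0.18), C2-O4 is 2.11 Å long (0.24), H4-O8 is 1.76 Å long (0.10), O4-H4 is 0.99 Å long (0.76), O4-O6 is 1.76 Å long (0.59).

Where is the top of the climb? The transition state lies at 28% of the stretch of the path in which the bonds change. The blind forecast that the transition state would be central does not hold: judged by how far the bond changes have come at the transition state, 22% on average (under 40% early, over 60% late), the transition state is early; the per cent of the stretch says where it lies on the way, which is another measure.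

How high is that point? The calculation gives a barrier that comes to 21.2 kcal/mol above the complex of the two partners, in electronic energy at ωB97M-V/def2-TZVP//B3LYP-D3(BJ)/def2-SVP in the gas phase. Beside it stands a barrier that comes to 12.0 kcal/mol above the complex of the two partners, in electronic energy at B3LYP-D3(BJ)/def2-SVP in the gas phase. The blind forecast of 17.0 kcal/mol for the barrier in electronic energy above the complex of the two partners at B3LYP-D3(BJ)/def2-SVP in the gas phase was 5.0 kcal/mol too high.

Do the bonds change together or one after the other? Along the path O4-O6 changes before C10-O4, and along the path H4-O8 lags behind C2-O4. For the pair C2-O4 and O4-O6, the blind forecast that C2-O4 would change before O4-O6 along the path has the numbers leaning against it: the bond orders put O4-O6 ahead, though the lead is not wide enough on every measure for a firm call. The forecast that the path would run in one stage holds: the path runs in one stage.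

What about the hydrogen moving from O4 to O8? Along the path H4-O8 and O4-H4 change together. H4-O8 has made half of its change by 88% of the stretch of the path in which the bonds change, and O4-H4 has made half of its change by 89% of that stretch.

The atom to watch now is H4, sitting between O4 and O8. 77% into the stretch of the path in which the bonds change, the electronic energy at B3LYP-D3(BJ)/def2-SVP in the gas phase stands at 9.1 kcal/mol below the complex of the two partners; C10-O4 is 1.82 Å long (bond order 0.59), C2-O4 is 1.52 Å long (0.81), H4-O8 is 1.59 Å long (0.23), O4-H4 is 1.09 Å long (0.60), O4-O6 is 2.27 Å long (0.07). At 77% of that stretch the path is not yet at its end: the energy there lies 49.9 kcal/mol above the minimum at the product end of the path. The step closes with a reaction energy that comes to -59.0 kcal/mol between the minima at the two ends of the path, in electronic energy at B3LYP-D3(BJ)/def2-SVP in the gas phase.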